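`c1ccc([N-:8][N+:5]#[CH:1])cc1.CCOC(=O)[C:6]#[CH:3]`

Two bonds have to be made, C1-C3 and N8-C6, in `c1ccc([N-:8][N+:5]#[CH:1])cc1.CCOC(=O)[C:6]#[CH:3]>>CCOC(=O)[c:6]1[n:8](-c2ccccc2)[n:5][cH:1][cH:3]1`. As drawn, from left to right, this step is a 1,3-dipolar cycloaddition of a nitrile imine to an alkyne.

On the left, the nitrile imine is a chain of three atoms: C1, N5 and N8. C1 carries one hydrogen and is drawn triple-bonded to N5, which bears the formal plus charge. N8 bears the formal minus charge and the phenyl group. In the alkyne, C3 carries the hydrogen, C6 carries the ester group, and a triple bond joins the two. On the right stands a five-membered ring with two neighbouring nitrogens, a phenyl group on one of them and the ester group on the carbon next to it. C1-N5 and C3-C6 are both drawn triple on the left and sit in the ring on the right. Nothing has to be broken outright, as drawn: every link between atoms in the two starting molecules is still there in the product. The job is to join the two ends of the chain to the two alkyne carbons, C1 to C3 and N8 to C6. That pairing places the ester group beside the phenyl-bearing nitrogen.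

Now to the calculation, where read every energy as electronic energy at B3LYP-D3(BJ)/def2-SVP in the gas phase unless the sentence names something else, and every barrier as measured from the complex of the two partners. Charges are IAO charges and bond orders are Wiberg bond orders in the IAO basis.

Start with the atoms that must meet, C1 with C3 and N8 with C6: once 1% of the stretch of the path in which the bonds change lies behind, the electronic energy at B3LYP-D3(BJ)/def2-SVP in the gas phase has come to 4.2 kcal/mol above the complex of the two partners; C1-C3 measures 2.53 Å (bond order 0.11), N8-C6 measures 2.71 Å (0.05).

Where does the transition state lie? The transition state lies at 14% of the stretch of the path in which the bonds change.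

Is that transition state early or late? Early or late is judged here by the bond orders: on average the two forming bonds have come 13% of their way at the transition state (early under 40%, late over 60%), which makes it early; the place on the way, in per cent of the stretch, is a second measure.

How high is the barrier? The step carries a barrier above the complex of the two partners, in electronic energy at B3LYP-D3(BJ)/def2-SVP in the gas phase that comes to 6.0 kcal/mol. Right beside it stands a barrier above the complex of the two partners, in electronic energy at ωB97M-V/def2-TZVP//B3LYP-D3(BJ)/def2-SVP in the gas phase that comes to 8.6 kcal/mol.

Do C1-C3 and N8-C6 change together or one after the other? Along the path N8-C6 lags behind C1-C3. C1-C3 has made half of its change by 35% of the stretch of the path in which the bonds change, and N8-C6 has made half of its change by 63% of that stretch. The path runs in one stage.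

Look again at the same pairs, C1 with C3 and N8 with C6: once 97% of the stretch of the path in which the bonds change lies behind, the electronic energy at B3LYP-D3(BJ)/def2-SVP in the gas phase has come to 84.9 kcal/mol below the complex of the two partners; C1-C3 measures 1.43 Å (bond order 1.26), N8-C6 measures 1.45 Å (1.14). From the point at 97% of that stretch the energy has 18.8 kcal/mol yet to fall to the minimum at the product end of the path. The calculation gives a reaction energy between the minima at the two ends of the path, in electronic energy at B3LYP-D3(BJ)/def2-SVP in the gas phase that comes to -103.7 kcal/mol.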